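How high is the barrier to the ring motion in this molecule? The answer begins at the drawing.

`[CH2:1]([N:2]1[CH2:6][CH2:7][C:9]([F:5])([CH2:8][CH2:4]1)[F:3])CCOc1cc2c(CCNCC2)cc1`

What happens here is a piperidine ring leaving its chair. The saturated ring runs C8-C4-N2-C6-C7-C9 and closes from C9 back to C8, with N2 opposite C9. C9 carries F3 and F5, and N2 carries the chain that starts at C1 and ends, through an ether oxygen, on a benzene ring fused to a nitrogen-containing ring. Those six ring atoms are the moving part, and the chain and the fused rings stand outside it. OrbMol v2 (a neural network potential) provided both geometries and energies.

The forecaster took the ordinary chair to twist-boat change of a cyclohexane-like ring as the reference. It judged the nitrogen softer to bend than a carbon and noted that it lacked an axial hydrogen, which trimmed the torsional cost around N2 somewhat. At C9 it reasoned that the geminal fluorines opened the ring angle a little and eased eclipsing, their short bonds being small, while passage through the barrier forced polar bonds to eclipse about C7-C9 or C8-C9 at a small penalty. On balance it held that the fluorines lowered the barrier marginally or left it almost unchanged. It treated the long chain through C1 as a pseudo-equatorial spectator, provided the chain did not refold, and the fused aromatic part as too remote to matter. In the twist-boat it allowed a modest change in how the nitrogen lone pair aligned with the carbon-fluorine dipoles, with slight relief or slight cost across the ring. It therefore placed both the barrier and the twist-boat at or just below the values of the parent ring.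

The calculation begins from the chair. In the chair, C1 on N2 is equatorial, F5 on C9 is axial and F3 on C9 is equatorial. Whether this chair is the lower of the two was not computed. From the chair the ring goes over to a twist-boat. The inverted chair lies beyond this step and was not calculated. The total pucker of the ring goes from 0.57 Å in the chair to 0.58 Å at the saddle and to 0.75 Å in the twist-boat. The sum of the three bond angles at N2 reads 330° at the saddle, against about 335° in the chair and about 335° in the twist-boat. The scale is gas-phase electronic energy, from the starting minimum, if nothing else is said. The path crosses a saddle point 11.0 kcal/mol above the start in electronic energy, and the same crossing carries a barrier of 11.1 kcal/mol in free energy at 298 K, low modes after Grimme. The path started from a single starting conformer. On the barrier in electronic energy the forecaster named 9.7 kcal/mol, which is 1.3 kcal/mol too low. The second minimum sits 7.3 kcal/mol above the first in electronic energy. In free energy at 298 K, end minus start is 7.2 kcal/mol. The profile also holds a return barrier of 3.7 kcal/mol in electronic energy. The guess for the end minus the start in electronic energy, 5.2 kcal/mol, ended up 2.1 kcal/mol too low. The potential imitates ωB97M-V/def2-TZVPD.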